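How does this nitrile sulfide join propyne, and how high is the barrier of that step?

Start with the bonds, which the labels in the drawn reaction name for us: `Clc1ccc([C:5]#[N+:2][S-:1])cc1.C[C:4]#[CH:7]>>C[c:4]1[s:1][n:2][c:5](-c2ccc(Cl)cc2)[cH:7]1`. Two bonds have to be made, C5-C7 and S1-C4, and none has to be broken outright. C5-N2 in the nitrile sulfide and C7-C4 in propyne are drawn as triple bonds on the left and as ring bonds on the right.

Now walk along the nitrile sulfide. An aryl ring of six carbons, with a chlorine on the carbon opposite the link, is attached to C5. C5 is triply bonded to N2, N2 is singly bonded to S1, and the formal charges as drawn are plus on N2 and minus on S1. That gives a chain of three atoms with a carbon at one end and a sulfur at the other, and these two ends are the atoms that take up new bonds.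

Turn to the other partner. Propyne has a methyl group on C4, and C7 carries a hydrogen. These two alkyne carbons meet the ends of the chain, and the labels say how: C5 pairs with C7, and S1 pairs with C4.

The product has a five-membered ring. Going round it from sulfur, the atoms are S1, N2, C5, C7 and C4, and then S1 again. The link between S1 and N2 comes straight over from the nitrile sulfide. The methyl group stands on C4, next to sulfur, the aryl ring stands on C5, next to nitrogen, and the hydrogen stands on C7, between them. The product is drawn with no formal charges. All of this belongs to one step, so your question comes down to the height of one saddle point.

Each number in a solvent rests on single points at the gas-phase geometries, in electronic energy at B3LYP-D3(BJ)/def2-SVP, and is set against the gas phase; the barrier is counted from the complex of the two partners; up to 0.5 kcal/mol counts as about the same. The calculation gives this step a barrier of 13.8 kcal/mol in the gas phase. In the conductor-like model acetonitrile raises the barrier by 1.0 kcal/mol and toluene raises it by 0.5 kcal/mol: the second counts as about the same as in the gas phase. In SMD acetonitrile raises the barrier by 1.0 kcal/mol and toluene raises it by 0.8 kcal/mol. The conductor-like model and SMD lie within 0.5 kcal/mol of each other in the barrier, for each solvent. By charge is meant the IAO charge. The labelled atoms are S1, N2 and C5 of the nitrile sulfide and C4 and C7 of propyne; at them C5-C7 and S1-C4 form, and C5-N2 and C7-C4, triple as drawn on the left, stand as ring bonds on the right. The labelled atoms bear about as much charge, whatever its sign, at the transition state as at the reactant end of the path. Take 100 steps computed alike whose labelled atoms bear about as much charge, signs aside, at the transition state: acetonitrile in the conductor-like model lowers the barrier in 47 of them, leaves it about the same in 35 and raises it in 18; this step is among the 18 with the higher barrier; in SMD acetonitrile raises this step's barrier.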